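In `COC[C@H:4]([CH:2]=[CH2:7])[O:8][C:3](N(C)C)=[CH2:9]` the stereocentre C4 carries a methoxymethyl group, the vinyl group made of C2 and C7, and the ether oxygen O8. O8 is bonded to C3, which bears a dimethylamino group and the terminal methylene C9. The chain C9, C3, O8, C4, C2, C7 thus places two methylene ends within reach of one another. On the way to `COC/[CH:4]=[CH:2]\[CH2:7][CH2:9][C:3](N(C)C)=[O:8]`, C9-C7 forms and O8-C4 breaks. C3-O8 rises to a double bond, and so does C4-C2. C9-C3 drops to a single bond, as does C2-C7. The product is a dimethylamide whose alkene lies between C4 and C2. At the saddle point the reacting atoms form a ring of six atoms in a boat shape. How high does this saddle point lie, and how does the answer depend on the kind of energy and on the level of theory that are quoted?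

One convention is needed to begin with: what follows is electronic energy at ωB97M-V/def2-TZVP on geometries from B3LYP-D3(BJ)/def2-SVP in the gas phase wherever nothing else is named, with each barrier counted from the reactant at its lowest located minimum. For the rearrangement the calculation finds a barrier of 30.1 kcal/mol in electronic energy above the reactant at its lowest located minimum at ωB97M-V/def2-TZVP//B3LYP-D3(BJ)/def2-SVP in the gas phase. What does each correction to the bare electronic energy do? With vibrations in their ground states, going from electronic energy to electronic energy with zero-point energy at B3LYP-D3(BJ)/def2-SVP in the gas phase lowers the barrier, counted from the reactant at its lowest located minimum, by 1.3 kcal/mol. The thermal terms come next: going from electronic energy to enthalpy at B3LYP-D3(BJ)/def2-SVP in the gas phase lowers the barrier, counted from the reactant at its lowest located minimum, by 1.5 kcal/mol. For the free energy, going from electronic energy to free energy (harmonic, 1 atm) at B3LYP-D3(BJ)/def2-SVP in the gas phase lowers the barrier, counted from the reactant at its lowest located minimum, by 1.1 kcal/mol. On the single-point energies this step has a barrier of 29.0 kcal/mol in free energy (harmonic, 1 atm) above the reactant at its lowest located minimum at ωB97M-V/def2-TZVP//B3LYP-D3(BJ)/def2-SVP in the gas phase. A free energy refers to a chosen standard state, which for dissolved species is a fixed concentration of one mole per litre in place of a fixed pressure of the gas. With that reference the computed value is a barrier of 29.0 kcal/mol in free energy (harmonic, 1 M) above the reactant at its lowest located minimum at ωB97M-V/def2-TZVP//B3LYP-D3(BJ)/def2-SVP in the gas phase.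

What do other levels give on the same geometries? Side by side, keeping the structures of the saddle point and of the minima on both sides as B3LYP-D3(BJ)/def2-SVP gave them, the barrier in electronic energy above the reactant at its lowest located minimum in the gas phase is 23.9 kcal/mol at B3LYP-D3(BJ)/def2-SVP, 22.7 kcal/mol at B3LYP-D3(BJ)/def2-TZVP, 26.0 kcal/mol at PBE0-D3(BJ)/def2-TZVP and 30.1 kcal/mol at ωB97M-V/def2-TZVP. As for the basis set, set against B3LYP-D3(BJ)/def2-SVP, B3LYP-D3(BJ)/def2-TZVP//B3LYP-D3(BJ)/def2-SVP lowers the barrier, counted from the reactant at its lowest located minimum, by 1.2 kcal/mol, both in electronic energy in the gas phase. For the other hybrid functional, set against B3LYP-D3(BJ)/def2-SVP, PBE0-D3(BJ)/def2-TZVP//B3LYP-D3(BJ)/def2-SVP raises the barrier, counted from the reactant at its lowest located minimum, by 2.1 kcal/mol, both in electronic energy in the gas phase. One treatment remains, that of the low vibrational modes, and it yields a barrier of 29.0 kcal/mol in free energy (low modes after Grimme, 1 atm) above the reactant at its lowest located minimum at ωB97M-V/def2-TZVP//B3LYP-D3(BJ)/def2-SVP in the gas phase.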